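Molecule A, `Cc1ccccc1-c1nc[n:1][c:6]2c1[nH][c:3](=S)[n:5]2-[c:4]1[c:2](C)ccc[c:7]1[CH3:8]`, is built on a pyrimidine ring fused to an imidazole ring, and the bond N5-C4 joins that imidazole ring to a benzene ring. The pyrimidine ring also carries a methylphenyl ring on the far side of the fused system, and the imidazole ring holds a hydrogen on its second nitrogen. Both energies and geometries come from a neural network potential named OrbMol v2. Any reading of such a drawing starts with the atoms that flank the axis. Around N5-C4 of molecule A, C2 bears a methyl group, C7 bears a methyl group, C6 belongs to a fused ring and C3 bears a sulfur substituent. The step, each time, is the passage of two joined aromatic rings through one plane. Going through the plane brings C6 of molecule A past C7 and C3 past C2. Two labels need locating before the energies: H8 belongs to the methyl group on C7, and N1 is the pyrimidine nitrogen bonded to C6.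

Molecule B, `COc1c[c:9]([CH3:13])[c:12](-[c:10]2[c:14]3n(n[c:16]2C)c(NC2CCC2)nc(C)[n:11]3)[c:15](OC)c1`, has a pyrazole ring fused to a triazine ring, and the bond C12-C10 joins the pyrazole ring to a benzene ring. C14 and a nitrogen are the atoms shared by the fused pair. The triazine ring carries a cyclobutylamino group and a methyl group, and a further methoxy group sits on the benzene ring opposite C12. Around C12-C10 of molecule B, C16 bears a methyl group, C14 belongs to a fused ring, C9 bears a methyl group and C15 bears a methoxy group. At the top C9 of molecule B faces C14 and C15 faces C16. Here H13 belongs to the methyl group on C9, and N11 is the triazine nitrogen bonded to C14.

Molecule C, `C[S:19][c:23]1nn2c(-c3cccs3)c(C#N)c(N)n[c:20]2[c:18]1-[c:22]1[n:17]c2ccccc2[n:21]1C`, has a pyrazole ring fused to a pyrimidine ring, and the bond C18-C22 joins the pyrazole ring to the imidazole ring of a benzimidazole. The pyrimidine ring carries a thiophene ring, a cyano group and an amino group. Next to the axis of molecule C, C20 belongs to a fused ring, C23 bears a sulfur substituent, N17 is bare and N21 bears a methyl group. At the top C23 of molecule C faces N17 and C20 faces N21. S19 is bonded to C23 and to a methyl group.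

How do the barriers rank, from the lowest to the highest?

The measure is gas-phase electronic energy, from the starting minimum. The first path passes over a saddle point 44.9 kcal/mol above the start for molecule A. One starting conformer of each molecule was followed. The angle between the two ring planes of molecule A moves from about 90° through 8° at the top to about 90°. Where C6 of molecule A passes C7, N1···H8 closes to 2.41 Å at the top. End minus start of molecule A comes to 0.0 kcal/mol, and the two count as level. The potential was fitted to ωB97M-V/def2-TZVPD.

The next path includes a climb of 26.1 kcal/mol to the saddle point for molecule B. At the outset the twist about C12-C10 of molecule B is about 60°, at the top 5°, at the finish about 60°. Where C9 of molecule B passes C14, H13···N11 closes to 2.37 Å at the top. End minus start of molecule B is 0.1 kcal/mol, too little to call one the lower. Each molecule has one computed saddle point here, and more may exist.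

The last path crosses a saddle point 3.3 kcal/mol above the start for molecule C. At the outset the twist of one ring against the other of molecule C is about 40°, at the top 0°, at the finish about 40°. Where C23 of molecule C passes N17, the nearest approach is S19···N17 at 2.77 Å. The end of molecule C lies at 0.0 kcal/mol against the start, which counts as level. These molecules differ in more than the groups beside the axis. Among those remote parts stand the methylphenyl ring of molecule A, the cyclobutylamino group of molecule B and the thiophene ring of molecule C. From the lowest barrier to the highest the order is molecule C, molecule B, molecule A.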